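Take the structures as drawn, `Cc1ccc([C:6](/[CH:5]=[C:7](/C)[O:8][C:1](C)=O)=[O:2])cc1>>Cc1ccc(/[C:6](=[CH:5]/[C:7](C)=[O:8])[O:2][C:1](C)=O)cc1`, and start with what sits on the reacting atoms. On the left, C6 is a ketone carbon: it carries O2 as its carbonyl oxygen, a six-membered carbon ring with a methyl group opposite the point of attachment, and C5. C5 bears one hydrogen and is double-bonded to C7. C7 carries a methyl group and O8, and O8 carries the acetyl group, whose carbonyl carbon is C1. So the left side is an enol ester with an aryl ketone attached to its double bond.

What lies between the two oxygens? A chain of three carbons, C6, C5 and C7, with O2 at one end and O8 at the other. Now read the right side. Where does the acetyl group sit there? On O2. C1 keeps its methyl group and its own carbonyl oxygen. O8 is a ketone oxygen on C7, and C6 bears O2, the ring and a double bond to C5.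

Which bonds have to change? The acetyl carbon ends up on the other oxygen, and the double and single bonds along the chain trade places. No hydrogen moves: C5 has its one hydrogen on both sides. No bond to the ring or to any methyl group changes. Both sides hold one ketone and one enol ester. The difference lies in the groups: the ketone carbon carries the ring on the left and a methyl group on the right, and the enol ester carbon carries a methyl group on the left and the ring on the right.

How high is the pass between these two structures?

No structure was relaxed in a solvent: each number there rests on single points at the gas-phase geometries and is set against the gas phase; energies are electronic, at B3LYP-D3(BJ)/def2-SVP, the barrier counted from the minimum at the reactant end of the path; 0.5 kcal/mol or less counts as about the same.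

For this shift of the acetyl group the calculation gives a barrier of 11.8 kcal/mol in the gas phase.

All of this concerns one saddle point, the one at which C1 is handed from O8 to O2.

The conductor-like model raises the barrier by 0.3 kcal/mol in acetonitrile and raises it by 0.2 kcal/mol in toluene: both count as about the same as in the gas phase.

SMD lowers the barrier by 0.1 kcal/mol in acetonitrile and lowers it by 0.2 kcal/mol in toluene: both count as about the same as in the gas phase.

Which of the two continuum models is used, the conductor-like one or SMD, moves the barrier by no more than 0.5 kcal/mol for either solvent.

The charges are IAO charges.

The labelled atoms are C1 of the acetyl group, the two oxygens O2 and O8, and the chain carbons C5, C6 and C7; at them O2-C1 forms, O8-C1 breaks, C6-C5 rises to a double bond, C7-O8 rises to a double bond, O2-C6 drops to a single bond and C5-C7 drops to a single bond.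

At the transition state the labelled atoms bear 0.11 e more charge, signs aside, than at the reactant end of the path.

Take 100 steps computed alike whose labelled atoms bear over 0.10 e more charge, signs aside, at the transition state: acetonitrile in the conductor-like model lowers the barrier in 62 of them, leaves it about the same in 21 and raises it in 17; this step is among the 21 with about the same barrier; in SMD acetonitrile leaves this step's barrier about the same.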